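This case begins at the reactant end of the path, with a single open-chain species that carries an ethyl group at one side and a phenyl ring at the other. The reaction as drawn is `CC[C:4](=[O:3])[N-:8][N+:9]#[C:2]c1ccccc1>>CC[c:4]1[o:3][c:2](-c2ccccc2)[n:9][n:8]1`. As drawn, from left to right, this step is a ring closure of an N-acyl nitrile imine to a 1,3,4-oxadiazole.

Read along the labels, the chain of the reactant runs O3, C4, N8, N9, C2. O3 is double-bonded to C4, which also bears the ethyl group. N8 carries the formal negative charge and N9 the formal positive charge. N9 is triple-bonded to C2, which bears the phenyl ring. The two ends of this chain, O3 and C2, are unbonded in the drawn reactant. The drawn product has a five-membered ring with two neighbouring nitrogens and one oxygen. In that ring O3 lies between C2 and C4, the ethyl group stands on C4, the phenyl ring stands on C2, and N8 and N9 complete the circuit. The formal charges on N8 and N9 are absent from the drawn product.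

C2-O3 is the new bond, and it closes the ring. For what comes next, by bond order is meant the Wiberg bond order in the IAO basis, by charge the IAO charge. In the drawn ring, C4-O3 drops to a single bond. N8-C4 rises to a double bond. C2-N9, a triple bond in the reactant, is drawn as a ring bond in the product. The drawing leaves open where the energy peaks along the path and how high that peak stands.

The level is B3LYP-D3(BJ)/def2-SVP in the gas phase and the energies are given in electronic energy, unless something else is named; a barrier is counted from the minimum at the reactant end of the path. The bond to look at along the path is C2-O3. At 26% of the stretch of the path in which the bonds change the electronic energy at B3LYP-D3(BJ)/def2-SVP in the gas phase is 6.5 kcal/mol above the minimum at the reactant end of the path, with C2-O3 at 2.35 Å (bond order 0.19).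

Where does the transition state lie? The transition state comes at 28% of the stretch of the path in which the bonds change.

How high is the climb to it? The calculation finds a barrier in electronic energy above the minimum at the reactant end of the path at B3LYP-D3(BJ)/def2-SVP in the gas phase that comes to 6.5 kcal/mol. Beside it stands a barrier in electronic energy above the minimum at the reactant end of the path at ωB97M-V/def2-TZVP//B3LYP-D3(BJ)/def2-SVP in the gas phase that comes to 4.9 kcal/mol.

How far has the bond change come at the transition state? Judged by how far the bond change has come at the transition state, 16% (under 40% early, over 60% late), the transition state is early; the per cent of the stretch says where it lies on the way, which is another measure.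

At what place on the path is C2-O3 half changed? C2-O3 is half changed at 63% of the stretch of the path in which the bonds change.

Then C2-O3 comes back into view. At 97% of the stretch of the path in which the bonds change the electronic energy at B3LYP-D3(BJ)/def2-SVP in the gas phase is 22.1 kcal/mol below the minimum at the reactant end of the path, with C2-O3 at 1.46 Å (bond order 1.00).

The point at 97% of that stretch is not the path's end: its energy stands 10.0 kcal/mol above the minimum at the product end of the path. The calculation gives a reaction energy of -32.1 kcal/mol in electronic energy between the minima at the two ends of the path at B3LYP-D3(BJ)/def2-SVP in the gas phase. This step's reaction energy is better taken from ωB97M-V/def2-TZVP, which on the same geometries gives -41.4 kcal/mol.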